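Which groups sit on or next to the reacting atoms? The reaction as drawn is `CC(C)Oc1ccc[n:2]c1.C[C:6](=[O:5])[O:7][OH:1]>>CC(C)Oc1ccc[n+:2]([O-:1])c1.C[C:6]([OH:5])=[O:7]`.

The step drawn here, read from left to right, is an oxidation of a pyridine at nitrogen to its N-oxide by a peracid.

What does the pyridine carry? Its six-membered ring holds five carbons and N2. An isopropoxy group stands on one ring carbon: an ether oxygen joined to the ring and to a carbon that carries two methyl groups. N2 has no substituent, and each of its two ring neighbours carries a hydrogen. The carbon with the isopropoxy group is bonded to one of these two neighbours, one atom removed from N2.

What does the peracid carry? It is peracetic acid. C6 bears a methyl group, is double-bonded to O5 and single-bonded to O7. O7 is joined to O1, and O1, the end of the chain, carries H1.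

What stands on the product side? There are two molecules. One is the N-oxide of the same pyridine: N2 now bears O1, with a formal positive charge on N2 and a formal negative charge on O1. The other is acetic acid: C6 still bears its methyl group, O7 is now the doubly bonded oxygen, and O5 carries the former H1.

Which bonds are new, and which are gone? O1 passes from O7 to N2: N2-O1 forms and O1-O7 breaks. H1 passes from O1 to O5: H1-O5 forms and O1-H1 breaks.

What happens between C6 and its two oxygens? O7-C6 rises to a double bond, and C6-O5 drops to a single bond.

The comparison is of electronic energies in the gas phase; each reaction energy is taken between the separate, relaxed molecules of the two sides; the two levels differ in how the energy is computed, not in the structures: the geometries are those of B3LYP-D3(BJ)/def2-SVP.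

The reaction energy of this step is -26.1 kcal/mol at B3LYP-D3(BJ)/def2-SVP, -25.4 kcal/mol at B3LYP-D3(BJ)/def2-TZVP: a shift of +0.7 kcal/mol.

For this class (58 counted steps), the same change of level shifts the reaction energy by +0.9 kcal/mol in the median, by +0.8 kcal/mol to +1.5 kcal/mol in eight of ten; this step, one of those counted, lies under that span.

For a further step in this class, its reaction energy at B3LYP-D3(BJ)/def2-SVP plus 0.9 kcal/mol stands for the one at B3LYP-D3(BJ)/def2-TZVP; 0.6 kcal/mol is the margin (how far that span reaches from its median); the margin tells how well the one level can stand in for the other in this class, not how accurate either is.

For this step the rule yields -26.1 kcal/mol plus 0.9 kcal/mol, that is -25.2 kcal/mol, against -25.4 kcal/mol at B3LYP-D3(BJ)/def2-TZVP; the two values lie 0.2 kcal/mol apart, inside the margin; since the margin is the span's longer side, a step beyond the end nearer the median can still lie inside it.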